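How do I follow this reaction forward, from the two molecules to the ring, when all I have in front of me is the drawing?

Start with the drawing itself, and read off what sits on the atoms that react: `c1ccc([N+:4](=[CH2:3])[O-:2])cc1.C[C:9](C=O)=[CH2:7]>>C[C@:9]1(C=O)[CH2:3][N:4](c2ccccc2)[O:2][CH2:7]1`. Take the left-hand molecule, `c1ccc([N+:4](=[CH2:3])[O-:2])cc1`, and look at its nitrogen. N4 carries a phenyl group and O2, and it has a double bond to the methylene carbon C3. As drawn, N4 holds a formal positive charge and O2 a formal negative one. Now take the right-hand molecule, `C[C:9](C=O)=[CH2:7]`. Here C9 carries a methyl group and a formyl group, and its double bond runs to the methylene carbon C7.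

Next, read off which bonds change. Two bonds form: C3-C9 and O2-C7. C3-N4 drops to a single bond, and C9-C7 drops to a single bond. The product, `C[C@@:9]1(C=O)[CH2:7][O:2][N:4](c2ccccc2)[CH2:3]1`, has a five-membered ring that holds C3, N4, O2, C7 and C9. The phenyl group stays on N4, and the methyl and formyl groups stay on C9. In this product neither N4 nor O2 carries a formal charge.

As drawn, from left to right, this step is a 1,3-dipolar cycloaddition of a nitrone to an alkene.

That much comes from the drawing alone, and for the path we turn to the calculation. The transition state followed there is endo, and in it the carbonyl of the formyl group is s-cis to the reacting C9-C7 double bond. Unless something else is named, an energy here is an electronic energy at B3LYP-D3(BJ)/def2-SVP in the gas phase and a barrier is counted from the complex of the two partners. By bond order is meant the Wiberg bond order in the IAO basis, by charge the IAO charge.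

Keep your eye on two pairs of atoms, C3 with C9 and O2 with C7. At 24% of the stretch of the path in which the bonds change, the electronic energy at B3LYP-D3(BJ)/def2-SVP in the gas phase is 4.6 kcal/mol above the complex of the two partners, with C3-C9 at 2.56 Å (bond order 0.12), O2-C7 at 2.19 Å (0.22).

Where does the transition state lie? The transition state is reached at 46% of the stretch of the path in which the bonds change. At the transition state the two forming bonds stand, on average, at 37% of their change in bond order; under 40% counts as early and over 60% as late, so it is early; the per cent of the stretch measures something else, the place on the way.

How high is that transition state? The climb comes out as a barrier of 7.3 kcal/mol in electronic energy above the complex of the two partners at B3LYP-D3(BJ)/def2-SVP in the gas phase. Beside it stands a barrier of 10.3 kcal/mol in electronic energy above the complex of the two partners at ωB97M-V/def2-TZVP//B3LYP-D3(BJ)/def2-SVP in the gas phase. The path has a single stage.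

And how do C3-C9 and O2-C7 stand further along the path? At 97% of the stretch of the path in which the bonds change, the electronic energy at B3LYP-D3(BJ)/def2-SVP in the gas phase is 18.7 kcal/mol below the complex of the two partners, with C3-C9 at 1.72 Å (bond order 0.85), O2-C7 at 1.47 Å (0.91).

The path goes on beyond the point at 97% of that stretch: the energy there is still 6.3 kcal/mol above the minimum at the product end of the path. The calculation gives a reaction energy of -25.0 kcal/mol in electronic energy between the minima at the two ends of the path at B3LYP-D3(BJ)/def2-SVP in the gas phase.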